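Two cyano groups and a furan ring are the groups on or next to the reacting atoms in the reaction as drawn: `c1coc([C:9]2=[CH:2][CH2:3][CH2:8][CH:5]=[CH:4]2)c1.N#C/[CH:6]=[CH:10]\C#N>>c1coc(-[c:9]2[cH:4][cH:5][cH:8][cH:3][cH:2]2)c1.N#C[CH2:6][CH2:10]C#N`. The step drawn here, read from left to right, is a transfer of two hydrogens from a dihydroarene to an alkene, drawn as one step. The dihydroarene is `c1coc([C:9]2=[CH:2][CH2:3][CH2:8][CH:5]=[CH:4]2)c1`, a six-membered carbon ring with a furan ring on C9, bound there through the furan carbon next to the oxygen. The six-membered ring carries two double bonds, C9-C2 and C5-C4, and a single ring bond joins C9 to C4. The remaining two ring atoms, C3 and C8, are neighbouring methylene carbons. C3 is bonded to C2 and bears H3 and a second hydrogen; C8 is bonded to C5 and bears H8 and a second hydrogen. Neither methylene carbon carries a substituent, and the furan ring stands two ring bonds from C3 and three from C8. The alkene is `N#C/[CH:6]=[CH:10]\C#N`: C6 and C10 are joined by a double bond, each bears one hydrogen and one cyano group, and the two cyano groups stand cis across that double bond as drawn. Two bonds form, H3-C6 and H8-C10, and two break, H3-C3 and C8-H8. H3 thus passes from C3 to C6, and H8 from C8 to C10. C6-C10 drops to a single bond. C3-C8, C3-C2 and C8-C5 gain double-bond character. What is new in `[cH:8]1[cH:5][cH:4][c:9](-c2ccco2)[cH:2][cH:3]1` is a benzene ring made of C9, C2, C3, C8, C5 and C4, with one hydrogen left on each of C3 and C8. C9-C2 and C5-C4, drawn double in the dihydroarene, are bonds of that ring. What is new in `N#C[CH2:6][CH2:10]C#N` is a second hydrogen on each of C6 and C10, beside the cyano group. The geometries come from B3LYP-D3(BJ)/def2-SVP; the barriers, electronic energies in the gas phase, count from the separated molecules. From B3LYP-D3(BJ)/def2-SVP to B3LYP-D3(BJ)/def2-TZVP this step's barrier goes from 17.7 kcal/mol to 21.1 kcal/mol: by +3.4 kcal/mol. In its class, 33 steps computed alike, the same change comes to +4.1 kcal/mol in the median and to between +3.4 kcal/mol and +4.9 kcal/mol in eight of ten: this step lies at the lower edge of that span. Add the class's median to a barrier at B3LYP-D3(BJ)/def2-SVP: in eight of ten or more of these steps the sum lay within 0.8 kcal/mol of the barrier at B3LYP-D3(BJ)/def2-TZVP; on a next step of the class allow for as much. For this step too the sum came within the allowance: 21.8 kcal/mol, 0.7 kcal/mol from its barrier at B3LYP-D3(BJ)/def2-TZVP; with nothing added the two barriers lie 3.4 kcal/mol apart; this step is itself among the 33 steps counted. This step's barrier is better taken from ωB97M-V/def2-TZVP, which on the same geometries gives 30.1 kcal/mol.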